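Notes to self on the cyclopropyl nitrone series. Begin with the drawing. The nitrone `C1CC1[N+:6](=[CH2:2])[O-:7]` has a cyclopropyl ring on N6, and that nitrogen also holds O7 and the methylene carbon C2. Neither C2 nor O7 carries a substituent, and this partner stays the same in all four members. The other partner is a terminal alkyne: in `FC(F)[C:4]#[CH:8]` a hydrogen stands on C8, and the group that varies stands on C4. So the varied group sits directly on one reacting carbon, and C8 is the next atom along.

Drawn for the difluoromethyl member, the whole step is `C1CC1[N+:6](=[CH2:2])[O-:7].FC(F)[C:4]#[CH:8]>>FC(F)[C:4]1=[CH:8][O:7][N:6](C2CC2)[CH2:2]1`. Two bonds form, C2-C4 and O7-C8, and the reacting atoms make a ring of five atoms at the transition state. C2-N6 drops to a single bond. C4-C8 is drawn triple in the alkyne and double in the product. All four members share this bond change.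

What differs is the group on C4. In `[CH:8]#[C:4]C(F)F` it is a carbon holding two fluorines and a hydrogen. In `[CH:8]#[C:4]CC#N` it is a methylene holding a cyano group. In `[CH:8]#[C:4]C1OCCO1` it is the ring carbon between the two oxygens of a five-membered ring. In `[CH:8]#[C:4]c1ccoc1` the triple bond stands directly on a carbon of the furan ring, which is drawn with two double bonds of its own. Grouping them as drawn: the difluoromethyl, cyanomethyl and 1,3-dioxolan-2-yl groups reach C4 through a saturated carbon, and the 3-furyl group reaches it through an unsaturated ring carbon. Among the saturated three, the difluoromethyl and 1,3-dioxolan-2-yl groups have their heteroatoms on the carbon bonded to C4, and the cyanomethyl group has its nitrogen at the end of the cyano group.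

From the structures the forecaster reasoned that the group on C4 would settle the ranking. The forecaster expected that the difluoromethyl member would have the lowest barrier, since its two fluorines should pull on the alkyne and the group should be small. The 3-furyl member was thought to come second, since its conjugation with the triple bond should help the partly formed ring. The forecaster argued that the cyanomethyl member would come third, with a pull that would have to pass through a methylene and with no conjugation to help. The forecaster expected that the 1,3-dioxolan-2-yl member would come last, since its oxygens should pull weakly and its ring should stand in the way of C2 on the approach to C4.

Ground rules before any energy: the level is ωB97M-V/def2-TZVP//B3LYP-D3(BJ)/def2-SVP in the gas phase, the energies are given in electronic energy and a barrier is counted from the complex of the two partners, unless something else is named. The blind forecast that the barriers would rise in the order the difluoromethyl member, the 3-furyl member, the cyanomethyl member and the 1,3-dioxolan-2-yl member does not hold: in rising order of the barrier in electronic energy above the complex of the two partners at ωB97M-V/def2-TZVP//B3LYP-D3(BJ)/def2-SVP in the gas phase: the difluoromethyl member, 15.3 kcal/mol; the 1,3-dioxolan-2-yl member, 17.2 kcal/mol; the cyanomethyl member, 19.5 kcal/mol, and the 3-furyl member, 20.4 kcal/mol, about the same. The calculation gives a range of 5.1 kcal/mol between the lowest and the highest value of the barrier in electronic energy above the complex of the two partners at ωB97M-V/def2-TZVP//B3LYP-D3(BJ)/def2-SVP in the gas phase in the series.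

Next quantity: the reaction energy. In rising order of the reaction energy in electronic energy between the minima at the two ends of the path at ωB97M-V/def2-TZVP//B3LYP-D3(BJ)/def2-SVP in the gas phase: the difluoromethyl member, -47.1 kcal/mol, and the 1,3-dioxolan-2-yl member, -46.3 kcal/mol, about the same; the cyanomethyl member, -42.5 kcal/mol; the 3-furyl member, -40.8 kcal/mol. Does the reaction energy go along with the barrier here?

Among the four members, in every pair that differs in both, the lower barrier in electronic energy above the complex of the two partners at ωB97M-V/def2-TZVP//B3LYP-D3(BJ)/def2-SVP in the gas phase goes with the lower reaction energy between the minima at the two ends of the path; in one further pair the barrier differs though the reaction energy does not.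

Next come the forming bonds at the transition state. For these, bond orders are Wiberg bond orders in the IAO basis, at B3LYP-D3(BJ)/def2-SVP. The transition state is early in all four members. How far have the two forming bonds come in each member? The two forming bonds have made 31% of their change in bond order on average at the transition state of the difluoromethyl member, and the two forming bonds have made 31% of their change in bond order on average at the transition state of the 1,3-dioxolan-2-yl member. Turning to the remaining pair, the two forming bonds have made 33% of their change in bond order on average at the transition state of the cyanomethyl member, while the two forming bonds have made 32% of their change in bond order on average at the transition state of the 3-furyl member. The cyanomethyl member, bond by bond: C2-C4 has covered 36% of the way to its product bond order at the transition state of the cyanomethyl member, and O7-C8 has covered 30% of the way to its product bond order. For the difluoromethyl member, C2-C4 and O7-C8 are about equally far along at the transition state of the difluoromethyl member. C2-C4 and O7-C8 are about equally far along at the transition state of the 1,3-dioxolan-2-yl member, and at the transition state of the 3-furyl member, C2-C4 and O7-C8 are about equally far along. Evenness of the two forming bonds also comes as one figure per member. The calculation assigns a synchronicity of 0.96 at the transition state of the difluoromethyl member and a synchronicity of 0.92 at the transition state of the cyanomethyl member. The remaining pair carry a synchronicity of 0.95 at the transition state of the 1,3-dioxolan-2-yl member and a synchronicity of 0.95 at the transition state of the 3-furyl member.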